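`n1c(oc(C(C)(C)C)c1)CSc1s[c:1]([N:5]([CH3:6])[C:3]([CH:2](C)C)=[O:4])nc1`

A methyl group, C6, and a thiazole ring carbon, C1, sit on N5 in `n1c(oc(C(C)(C)C)c1)CSc1s[c:1]([N:5]([CH3:6])[C:3]([CH:2](C)C)=[O:4])nc1`, compound P. On the other side of N5, C3 carries O4 and an isopropyl group through C2. Then I look at `n1c(C)c([c:10](n1C)[N:7]([C:11](=[O:8])C(F)(F)F)[CH3:9])C(c1c(cccc1)F)=O`, compound Q. Here N7 carries the methyl group C9 and the pyrazole ring carbon C10, and C11 carries O8 and a trifluoromethyl group. Each shows a turn about the carbon-nitrogen bond in an N-aryl amide. I see the same frame at both axes: a nitrogen with a methyl group, a ring carbon and a carbonyl carbon. Both energies and geometries stem from a neural network potential, OrbMol v2. The carbonyl carbon bears an isopropyl group in the first drawing and a trifluoromethyl group in the second. The rings differ too. C1 lies between a ring nitrogen and a ring sulfur. C10 lies between a methyl-bearing ring nitrogen and a ring carbon holding a fluorobenzoyl group. Far from the axis, the thiazole carries a methylene and sulfur chain out to an oxazole with a tert-butyl group.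

I start with the isopropyl amide. In the starting form C1 of compound P stands on the side of O4, and in the final form C6 does. C3-N5 of compound P reads 1.45 Å at the top of the barrier, against 1.38 Å in the starting form and 1.39 Å in the final form. The group joined through C2-C3 of compound P turns as well, and the group joined through N5-C1 of compound P turns as well. I turn to the trifluoromethyl amide. The side of O8 of compound Q is held by C9 in the starting form and by C10 in the final form. C11-N7 of compound Q goes from 1.36 Å in the starting form to 1.43 Å at the top of the barrier and to 1.37 Å in the final form.

Gas-phase electronic energy is meant, counted from the starting form. I read an 11.2 kcal/mol barrier for compound P and a saddle point 18.5 kcal/mol above the start for compound Q. Each barrier comes from one starting conformer only. I note the end forms as well. The end of compound P lies 2.0 kcal/mol above the start, and the end of compound Q lies 2.1 kcal/mol above the start. A single transition state was located in each molecule, and others may exist. I now set the pair side by side. From compound P to compound Q the barrier goes up by 7.3 kcal/mol. I keep the acyl groups and the rings in view. These are different molecules, so a gap in barrier need not come from the axis alone. I end with the origin of these numbers. OrbMol v2 approximates ωB97M-V/def2-TZVPD.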